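`CO[C:5]1=[C:9](c2ccccn2)[CH2:1][O:3][C:4](=O)[CH2:2]1`

C2-C4 and C1-O3 are the bonds to be broken in the step `CO[C:5]1=[C:9](c2ccccn2)[CH2:1][O:3][C:4](=O)[CH2:2]1>>CO[C:5]([C:9](c1ccccn1)=[CH2:1])=[CH2:2].O=[C:4]=[O:3]`. The step drawn here, read from left to right, is a retro-hetero-Diels-Alder loss of carbon dioxide from a 3,6-dihydro-2-pyranone to a diene.

The reactant side is one molecule, `CO[C:5]1=[C:9](c2ccccn2)[CH2:1][O:3][C:4](=O)[CH2:2]1`, built on a six-membered ring that holds one oxygen atom. The ester group lies within that ring: its carbonyl carbon is C4, and its ring oxygen is O3. C1 and C2 are the methylene carbons of the ring. C1 is bonded to O3, and C2 is bonded to C4; these two single bonds are gone on the product side. The one carbon-carbon double bond of the ring is C5-C9. C5 carries a methoxy group, and C9 carries a pyridyl group, attached through the pyridine carbon next to the nitrogen.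

The product side is two molecules, the diene `[CH2:2]=[C:5](OC)[C:9](=[CH2:1])c1ccccn1` and carbon dioxide `O=[C:4]=[O:3]`. The drawing joins no new pair of atoms; what is new on this side are double bonds between atoms that were already bonded. C2-C5 rises to a double bond, and C9-C1 rises to a double bond, with C2 and C1 as the methylene ends of the diene. C5-C9 drops to a single bond and forms the middle of the diene chain. O3-C4 rises to a double bond, and C4 is the carbon atom of carbon dioxide, with O3 as one of its oxygen atoms.

A reaction energy here is the product side's energy less the reactant side's, taken between the separate, relaxed molecules of the two sides; in this class one molecule becomes two; everything here is at B3LYP-D3(BJ)/def2-SVP in the gas phase, the geometries and harmonic frequencies too. A correction of -3.7 kcal/mol leads from this step's reaction energy of 4.7 kcal/mol in electronic energy to 1.0 kcal/mol with zero-point energy. Zero-point energy is what vibrations hold even at absolute zero; two molecules made from one have fewer vibrations together than the one had. For the 8,144 computed steps of whatever class in which one molecule becomes two, the largest with 24 non-hydrogen atoms, the correction has a median of -3.8 kcal/mol, and four in five lie between -5.0 kcal/mol and -2.4 kcal/mol; without a class to go by, the estimate is the electronic reaction energy less 3.8 kcal/mol, give or take 1.4 kcal/mol. In this class by itself 492 steps are counted: a median correction of -3.6 kcal/mol, with four in five from -3.9 kcal/mol to -3.3 kcal/mol; this step lies inside that range. The finer rule puts the reaction energy with zero-point energy of a further step of the class at its electronic reaction energy less 3.6 kcal/mol, margin 0.3 kcal/mol, that range's farthest reach from its median; the two margins come from how far the corrections scatter; the error of the level itself is in neither. For this step the count of molecules alone leads to 0.9 kcal/mol, the calculation to 1.0 kcal/mol: a gap of 0.1 kcal/mol, inside the count's margin of 1.4 kcal/mol. With the class's median instead, 4.7 kcal/mol less 3.6 kcal/mol makes 1.1 kcal/mol, 0.1 kcal/mol away from the computed 1.0 kcal/mol, inside the class's margin of 0.3 kcal/mol; of the two rules neither lands nearer. This step's electronic reaction energy is better taken from ωB97M-V/def2-TZVP, which on the same geometries gives +1.0 kcal/mol. With zero-point energy that makes -2.7 kcal/mol, which is downhill, not uphill.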